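The dipole `CC[N+:9](=[CH2:8])[O-:7]` has its reacting atoms in a row. The nitrogen N9 carries an ethyl group and a formal positive charge. On one side of it stands the oxygen O7, with a formal negative charge, and on the other the methylene end C8, joined to N9 by a double bond. The alkene `N#C/[CH:4]=[CH:2]\C#N` has two reacting carbons, C2 and C4. Each bears one hydrogen and one cyano group, and the double bond C4-C2 keeps the two cyano groups on the same side.

What has to happen to these two molecules? The reaction as drawn is `CC[N+:9](=[CH2:8])[O-:7].N#C/[CH:4]=[CH:2]\C#N>>CC[N:9]1[CH2:8][C@H:4](C#N)[C@H:2](C#N)[O:7]1`. Two bonds form, C8-C4 and O7-C2. The double bonds C8-N9 and C4-C2 of the starting structures stand as single bonds in the product, and N9 stays joined to O7. The reacting atoms C8, N9, O7, C2 and C4 make up a ring of five atoms at the transition state.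

Where, then, is the fork? The bonds give no fork, for both paths make the same two. The product as drawn is also the same on each, `CCN1C[C@H](C#N)[C@H](C#N)O1`. The two paths differ by name alone, endo and exo, and the reference group for these names is the cyano group.

What could be judged from the structures, with no calculation at hand? The forecaster pictured both cyano groups near N9 and its ethyl group on the endo path. It reasoned that the choice would be all or nothing for the pair. The forecaster thought that N9 would hold its ethyl group somewhat out of the way in the middle of the dipole. It reasoned that slender, linear cyano groups would bring only a small cost there. The forecaster argued that their pi systems could overlap with the developing pi system of the dipole on the endo path, and that the nitrile carbons should feel a mild attraction to the region around the dipole. On the exo path the forecaster pictured that contact as lost, with some relief from the small cost in exchange. The forecaster expected that the attraction would outweigh the cost, and that the endo path would have the lower barrier. It guessed a value for the gap between the two barriers as well.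

Energies are given in electronic energy at ωB97M-V/def2-TZVP//B3LYP-D3(BJ)/def2-SVP in the gas phase and a barrier is counted from the separated molecules, unless something else is named. For the two barriers, the blind forecast that the endo path would have the lower barrier holds: the barrier in electronic energy above the separated molecules at ωB97M-V/def2-TZVP//B3LYP-D3(BJ)/def2-SVP in the gas phase on the endo path, 4.7 kcal/mol, is lower than that on the exo path, 7.5 kcal/mol. The blind forecast of 1.2 kcal/mol for the gap by which the endo path would lie below the other, both barriers taken in electronic energy above the separated molecules at ωB97M-V/def2-TZVP//B3LYP-D3(BJ)/def2-SVP in the gas phase, came out 1.6 kcal/mol too small, which counts as a hit.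

Which path does the calculation favour? The endo path is favoured over the exo path, of the paths computed. Set side by side, the barrier in electronic energy above the separated molecules at ωB97M-V/def2-TZVP//B3LYP-D3(BJ)/def2-SVP in the gas phase of the endo path lies 2.8 kcal/mol below that of the exo path.

Does the energy of the finished ring set the two paths apart? The reaction energy in electronic energy between the separate, relaxed molecules of the two sides at ωB97M-V/def2-TZVP//B3LYP-D3(BJ)/def2-SVP in the gas phase on the exo path, -30.4 kcal/mol, and that on the endo path, -30.4 kcal/mol, are about the same.

What of the transition states themselves, and the bonds C8-C4 and O7-C2 within them? Bond orders are Wiberg bond orders in the IAO basis, at B3LYP-D3(BJ)/def2-SVP. In the optimised structures the transition state is central in both paths. Bond by bond, the two paths are about the same in the mean share of their change in bond order that the two forming bonds have made, the share of its change in bond order that C8-C4 has made, the share of its change in bond order that O7-C2 has made and the synchronicity, all at the transition state.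

One question remains: how do the two paths read on the energies of the geometry optimisation itself? There the barrier in electronic energy above the separated molecules at B3LYP-D3(BJ)/def2-SVP in the gas phase on the endo path, 0.4 kcal/mol, is lower than that on the exo path, 3.6 kcal/mol.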